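Let us put the step on the board and read it from left to right: `CC(=O)O[C:3]([CH:5]=[CH2:7])=[CH2:4].CC(=O)OC[CH:8]=[O:2]>>CC(=O)OC[C@H:8]1[CH2:4][C:3](OC(C)=O)=[CH:5][CH2:7][O:2]1`. On the first molecule we have a chain of four carbons, C4, C3, C5 and C7, with a methylene end at each terminus. An ester oxygen hangs on the inner carbon C3, right beside the methylene end C4. On the second molecule, C8 is double-bonded to O2 and carries one hydrogen and the acetoxymethyl group.

As drawn, from left to right, this step is a hetero-Diels-Alder reaction of a diene with a heterodienophile.

Now we follow the atoms through the drawing. Two bonds form, C4-C8 and C7-O2, and the product carries a ring of six atoms: O2, C8, C4, C3, C5 and C7. In the drawn product, C3-C5 rises to a double bond, and C4-C3, C5-C7 and C8-O2 each drop to a single bond. The ester group stays on C3 and the acetoxymethyl group stays on C8.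

What might we anticipate for the climb? The forecaster reasoned that an uncatalysed addition to this aldehyde would be slow, since the carbonyl pi bond was strong and the new carbon-oxygen bond only moderately so. It assumed that the lack of a Lewis acid would leave the climb unrelieved. The forecaster expected a downhill step, since two pi bonds would be traded for two sigma bonds and a ring. It reasoned that the strong carbonyl pi bond would temper the gain, and that the enol ester double bond of the product would add little.

So we fix our terms on the board: unless something else is named, an energy here is an electronic energy at ωB97M-V/def2-TZVP on geometries from B3LYP-D3(BJ)/def2-SVP in the gas phase and a barrier is counted from the separated molecules. At the transition state the reacting atoms form a ring of six atoms, in the endo shape. The calculation gives this saddle point a barrier of 18.5 kcal/mol at ωB97M-V/def2-TZVP//B3LYP-D3(BJ)/def2-SVP in the gas phase, in electronic energy, above the separated molecules.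

The blind forecast of 27.0 kcal/mol for the barrier in electronic energy above the separated molecules at ωB97M-V/def2-TZVP//B3LYP-D3(BJ)/def2-SVP in the gas phase proved 8.5 kcal/mol too high.

We keep the same saddle point and change only the kind of energy. With zero-point energy we write a barrier of 20.8 kcal/mol at ωB97M-V/def2-TZVP//B3LYP-D3(BJ)/def2-SVP in the gas phase, in electronic energy with zero-point energy, above the separated molecules. Enthalpy brings us to a barrier of 19.7 kcal/mol at ωB97M-V/def2-TZVP//B3LYP-D3(BJ)/def2-SVP in the gas phase, in enthalpy, above the separated molecules. Free energy is the next kind on our list, and there we find a barrier of 36.3 kcal/mol at ωB97M-V/def2-TZVP//B3LYP-D3(BJ)/def2-SVP in the gas phase, in free energy (harmonic, 1 atm), above the separated molecules. The treatment of low modes then leaves us with a barrier of 36.0 kcal/mol at ωB97M-V/def2-TZVP//B3LYP-D3(BJ)/def2-SVP in the gas phase, in free energy (low modes after Grimme, 1 atm), above the separated molecules.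

One more choice remains on the board. For dissolved species, the standard state of a free energy is a fixed reference concentration, the same for every molecule on both sides. With that reference, the harmonic treatment gives a barrier of 34.4 kcal/mol at ωB97M-V/def2-TZVP//B3LYP-D3(BJ)/def2-SVP in the gas phase, in free energy (harmonic, 1 M), above the separated molecules. The low-mode treatment gives a barrier of 34.1 kcal/mol at ωB97M-V/def2-TZVP//B3LYP-D3(BJ)/def2-SVP in the gas phase, in free energy (low modes after Grimme, 1 M), above the separated molecules.

Where does the step lead?

The step delivers a -18.7 kcal/mol reaction energy at ωB97M-V/def2-TZVP//B3LYP-D3(BJ)/def2-SVP in the gas phase, in electronic energy, between the minima at the two ends of the path. The path shows a -18.5 kcal/mol reaction energy at B3LYP-D3(BJ)/def2-SVP in the gas phase, in electronic energy, between the minima at the two ends of the path. The separated molecules show a -31.0 kcal/mol reaction energy at ωB97M-V/def2-TZVP//B3LYP-D3(BJ)/def2-SVP in the gas phase, in electronic energy, between the separate, relaxed molecules of the two sides.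

The blind forecast of -17.0 kcal/mol for the reaction energy in electronic energy between the separate, relaxed molecules of the two sides at ωB97M-V/def2-TZVP//B3LYP-D3(BJ)/def2-SVP in the gas phase proved 14.0 kcal/mol too high.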